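In `O=[C:1]=[C:4](F)F.CN(C)C(=O)C[C:8]#[CH:2]>>CN(C)C(=O)C[C:8]1=[CH:2][C:1](=O)[C:4]1(F)F`, two fluorine atoms sit on C4, an oxygen is doubly bonded to C1, C2 carries a hydrogen at the end of the triple bond, and C8 bears the methylene group that links it to the dimethylamide group. Partner A is `O=[C:1]=[C:4](F)F`, which bears C1 and C4, and partner B is `[CH:2]#[C:8]CC(=O)N(C)C`, which bears C2 and C8. The step drawn here, read from left to right, is a [2+2] cycloaddition of a ketene with an alkyne to a cyclobutenone.

Two bonds form, C4-C8 and C1-C2, while C4-C1 drops to a single bond and C2-C8 passes from a triple to a double bond. The product holds a four-membered ring, with the two fluorine atoms on one ring carbon and the carbonyl group on its neighbour. The drawing leaves several matters open. Do the two new bonds form at one pace, and if they differ, which has come further at the saddle point? Where does that point lie between reactants and product? Which partner gives electrons?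

By bond order is meant the Wiberg bond order in the IAO basis, by charge the IAO charge, at B3LYP-D3(BJ)/def2-SVP. The optimised saddle point shows lengths of 2.81 Å for C4-C8 and 1.98 Å for C1-C2 at the transition state, and it has a single imaginary frequency of 353i cm-1. Within that mode, C1-C2 makes up 96% of the stretching of the two forming bonds in the imaginary mode. Turning to bond order, the bond order of C4-C8 at the transition state, 0.07, is smaller than that of C1-C2, 0.34. As for progress, C4-C8 stands at 7% of its change in bond order at the transition state, and C1-C2 stands at 33% of its change in bond order. Along the path C4-C8 lags behind C1-C2. The other two bonds in play appear as C4-C1 with a bond order of 1.51 at the transition state and C2-C8 with a bond order of 2.48. For the position on the path, on average the two forming bonds stand at 20% of their change in bond order, and the saddle point is early. The path runs in two stages through a single transition state, with no minimum between them.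

On the question of electrons, partner B has given up 0.22 e of charge at the transition state, and partner A has taken up 0.22 e of charge at the transition state. The frontier orbitals speak to the same question: the gap from the HOMO of partner A to the LUMO of partner B at B3LYP-D3(BJ)/def2-SVP, 6.9 eV, is larger than the gap from the HOMO of partner B to the LUMO of partner A at B3LYP-D3(BJ)/def2-SVP, 3.9 eV.

Energies come next. What follows is electronic energy with zero-point energy at ωB97M-V/def2-TZVP on geometries from B3LYP-D3(BJ)/def2-SVP in the gas phase, with each barrier counted from the separated molecules, wherever nothing else is named. What does it cost to bend each partner into shape? In the calculation, the electronic distortion energy of partner A at B3LYP-D3(BJ)/def2-SVP in the gas phase, 13.9 kcal/mol, is larger than that of partner B, 3.1 kcal/mol. Set against those costs is an electronic interaction energy of -17.9 kcal/mol between the two distorted partners at the transition state at B3LYP-D3(BJ)/def2-SVP in the gas phase. How high is the barrier? The climb comes out as a barrier of 5.7 kcal/mol in electronic energy with zero-point energy above the separated molecules at ωB97M-V/def2-TZVP//B3LYP-D3(BJ)/def2-SVP in the gas phase. Where does the step end? It ends at a reaction energy of -69.5 kcal/mol in electronic energy with zero-point energy between the separate, relaxed molecules of the two sides at ωB97M-V/def2-TZVP//B3LYP-D3(BJ)/def2-SVP in the gas phase.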